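What happens to the bonds in the step `C[CH:5]=[C:4](O)O.C=[CH:7][O:3]N>>C=[CH:7][CH:5](C)[C:4](O)(O)[O:3]N`, and what does its barrier come to in two kinds of calculation? In `C[CH:5]=[C:4](O)O`, C4 bears two hydroxyl groups and is doubly bonded to C5, which bears a methyl group and one hydrogen. In `C=[CH:7][O:3]N`, C7 bears one hydrogen and a methylene end through a double bond, and it is singly bonded to O3, which bears an amino group. The steps of one class all share one pattern of changing bonds between the same elements; in this step a carbon-carbon bond forms, a carbon-oxygen bond forms, a carbon-oxygen bond breaks and a carbon-carbon double bond becomes a single bond; the members are steps that start from two molecules, taken from a public data set and computed anew. In the steps of one class the same bonds change and the same ones share an atom; the members have at most 10 non-hydrogen atoms. The first molecule is an enediol with both hydroxyl groups on one carbon; the second is hydroxylamine carrying a vinyl group on its oxygen. Two bonds form: C5-C7 joins the methyl-bearing carbon of the enediol to the vinyl carbon that holds the oxygen, and C4-O3 joins the diol carbon to that oxygen. C7-O3 breaks, and C4-C5 drops to a single bond. At the saddle point the reacting atoms C4, C5, C7 and O3 form a ring of four atoms. In the product `C=[CH:7][CH:5](C)[C:4](O)(O)[O:3]N`, C5 now bears a vinyl group beside its methyl group, and C4 bears an aminooxy group beside its two hydroxyl groups. The geometries come from B3LYP-D3(BJ)/def2-SVP; the barriers, electronic energies in the gas phase, count from the separated molecules. From B3LYP-D3(BJ)/def2-SVP to ωB97M-V/def2-TZVP this step's barrier goes from 47.3 kcal/mol to 54.5 kcal/mol: by +7.2 kcal/mol. Among the 179 steps of its class computed alike the median move is +5.3 kcal/mol; between +2.7 kcal/mol and +9.2 kcal/mol lie eight of ten: this step lies inside that span. For a next step computed alike expect the barrier at ωB97M-V/def2-TZVP within 3.9 kcal/mol of its barrier at B3LYP-D3(BJ)/def2-SVP plus the class's median: in the class itself that held for eight of ten or more of the steps. Taken as it is, this step's barrier at B3LYP-D3(BJ)/def2-SVP misses the one at ωB97M-V/def2-TZVP by 7.2 kcal/mol; once the median is added the distance is 1.9 kcal/mol (the sum: 52.6 kcal/mol): within the allowance. The 179 steps counted include this step.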